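`CC(=O)[C:8]#[N+:3][O-:6].O=C/[CH:2]=[CH:7]/c1ccco1`

The forecaster thought first of a ring closure in which the three-atom unit C8, N3, O6 would add across the alkene in a single event. The drawn structures fix the frame of that idea. Partner A is `CC(=O)[C:8]#[N+:3][O-:6]`, which bears N3, O6 and C8, and partner B is `O=C/[CH:2]=[CH:7]/c1ccco1`, which bears C2 and C7. C8 carries an acetyl group and is triply bonded to N3, which in turn is bonded to O6; N3 has a formal positive charge and O6 a formal negative one. In the alkene, C2 bears the aldehyde group and C7 bears the furyl ring. In the product `CC(=O)[C:8]1=[N:3][O:6][C@@H:2](C=O)[C@@H:7]1c1ccco1` a five-membered ring holds all five labelled atoms. C8-C7 forms and O6-C2 forms. C8-N3 drops to a double bond, and C7-C2 drops to a single bond.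

The forecaster reasoned that the substituents would make the two closures unequal. It reasoned that the acetyl group should leave C8 short of electrons and ready to accept them. The forecaster mistook C7, which is β to the aldehyde and so the electrophilic end, for the better donor carbon of the alkene, arguing that the aldehyde would pull density from C2 and the furyl ring would steady positive character at C7. On this reasoning the carbon-carbon contact was expected to be the tighter of the two at the saddle point, and the oxygen-carbon contact was expected to be still long there. For the height of the climb, the forecaster argued that the aldehyde and the ring on the alkene would push its frontier orbitals down (a mistake as to the electron-rich furyl ring, which raises the HOMO), and that the acetyl group would do the same for the three-atom unit. The orbital match was therefore expected to be imperfect. Against this the forecaster assumed that the three-atom unit would be reactive in its own right, and that the furyl ring would help the carbon-carbon closure along. A starting point at the complex of the two molecules, in the forecaster's view, should keep the barrier in a middling range. As both new contacts were expected to be some way from their final lengths, the forecaster concluded that the saddle point would be neither close to the reactants nor close to the product.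

The geometry comes before the energies. In the optimised saddle point the reacting atoms form a ring of five atoms, with a single imaginary frequency of 406i cm-1. The carbon-carbon contact appears as C8-C7 measuring 2.08 Å at the transition state, against C8-C7 measuring 1.52 Å at the product end of the path. The blind forecast of 2.15 Å for C8-C7 at the transition state is 0.07 Å longer than the calculated value and counts as a hit. The oxygen end of the ring has O6-C2 measuring 2.28 Å, and the finished bond is O6-C2 measuring 1.45 Å at the product end of the path. On this second contact, the blind forecast of 2.45 Å for O6-C2 at the transition state is 0.17 Å longer than the calculated value.

How far the bonding has come is a matter of bond orders, and a convention is needed: by bond order is meant the Wiberg bond order in the IAO basis, by charge the IAO charge, at B3LYP-D3(BJ)/def2-SVP. On that scale C8-C7 has covered 39% of the way to its product bond order at the transition state, and O6-C2 has covered 25% of the way to its product bond order. Averaged over the pair, the two forming bonds have made 32% of their change in bond order on average. As to the place of the saddle point on the path, the blind forecast that the transition state would be central does not hold: the saddle point is early.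

The frontier orbitals of the separate molecules were part of the argument about the climb, and the calculation has a word on them: the gap from the HOMO of partner A to the LUMO of partner B at B3LYP-D3(BJ)/def2-SVP, 5.3 eV, is larger than the gap from the HOMO of partner B to the LUMO of partner A at B3LYP-D3(BJ)/def2-SVP, 4.0 eV. At the saddle point the computed charges leave a net charge of 0.00 e on partner A at the transition state.

The energies need their own convention: unless something else is named, an energy here is an electronic energy at PBE0-D3(BJ)/def2-TZVP on geometries from B3LYP-D3(BJ)/def2-SVP in the gas phase, and a barrier is counted from the complex of the two partners. The ring closure ends with a -29.8 kcal/mol reaction energy in electronic energy between the minima at the two ends of the path at PBE0-D3(BJ)/def2-TZVP//B3LYP-D3(BJ)/def2-SVP in the gas phase. The cost of bending the two molecules into shape is split unevenly, for the electronic distortion energy of partner B at B3LYP-D3(BJ)/def2-SVP in the gas phase, 8.8 kcal/mol, is smaller than that of partner A, 21.8 kcal/mol. The climb from the complex to the saddle point comes out as a barrier of 16.2 kcal/mol in electronic energy above the complex of the two partners at PBE0-D3(BJ)/def2-TZVP//B3LYP-D3(BJ)/def2-SVP in the gas phase. The blind forecast of 15.5 kcal/mol for the barrier in electronic energy above the complex of the two partners at PBE0-D3(BJ)/def2-TZVP//B3LYP-D3(BJ)/def2-SVP in the gas phase lies 0.7 kcal/mol under the calculated value and counts as a hit.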